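`Brc1ccc([C:9]2=[CH:1][CH2:4][S:6][CH:5]=[CH:3]2)cc1`

Read off the drawing: C9 carries a para-bromophenyl group, with the bromine on the aryl ring opposite the bond to C9. The reaction as drawn is `Brc1ccc([C:9]2=[CH:1][CH2:4][S:6][CH:5]=[CH:3]2)cc1>>Brc1ccc(/[C:9]([CH:1]=[CH2:4])=[CH:3]/[CH:5]=[S:6])cc1`. As drawn, from left to right, this step is a six-electron ring opening of a 2H-thiopyran, in which the bond from sulfur to the saturated ring carbon breaks, to an open-chain thiocarbonyl compound with a cis middle double bond.

The reactant ring has six atoms, one sulfur and five carbons. S6 sits between C4 and C5. C4 is a methylene carbon with two hydrogens, bonded to S6 and C1. C1, C3 and C5 each carry one hydrogen, and C9 is the one ring carbon with a substituent. The ring double bonds are C1-C9 and C3-C5, linked through the single bond C9-C3. S6-C4 breaks and the ring opens. C4-C1 rises to a double bond, C1-C9 drops to a single bond, C9-C3 rises to a double bond, C3-C5 drops to a single bond, and S6-C5 rises to a double bond. New in the product: C4 is now the terminal methylene of a vinyl group on C9, and S6 is a terminal thiocarbonyl sulfur on C5.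

Electronic energies in the gas phase, barriers from the reactant at its lowest located minimum; both levels on geometries from B3LYP-D3(BJ)/def2-SVP. From B3LYP/def2-SVP to B3LYP-D3(BJ)/def2-SVP this step's barrier goes from 22.8 kcal/mol to 22.7 kcal/mol: by -0.1 kcal/mol. In its class the 290 steps computed alike have a median move of +0.1 kcal/mol; between -0.1 kcal/mol and +0.5 kcal/mol fall eight of ten moves: this step lies at the lower edge of that span. At +0.1 kcal/mol the class's median move adds little, so the allowance matters most; the B3LYP-D3(BJ)/def2-SVP barrier of a next step computed alike is estimated from its B3LYP/def2-SVP barrier by adding the class's median, and 0.4 kcal/mol is the allowance: in eight of ten cases or more a counted step stayed within the allowance. Taken as it is, this step's barrier at B3LYP/def2-SVP misses the one at B3LYP-D3(BJ)/def2-SVP by 0.1 kcal/mol; after the median is added the sum, 22.9 kcal/mol, stands 0.2 kcal/mol away, within the allowance; for this one step adding the median widens the miss. This step is one of the 290 steps counted. With the geometries unchanged, a better level, ωB97M-V/def2-TZVP, gives this step a barrier of 30.8 kcal/mol.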